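`C[C-:7]([N+:10]#[C:2][O-])[NH+:1]=[CH2:12]>>C/[C:7](=[N:10]/[CH:2]=O)[N:1]=[CH2:12]` is the first reaction, and `[H]/N=[C:3](\[N:14]=[C:13]=O)[N:5](C)C>>C[N:5](C)[C:13](=O)[N:14]=[C:3]=N` is the second reaction. Which stands higher, the barrier of the hydrogen shift in the formally charged chain of the first reaction or the barrier of the dimethylamino shift in the isocyanate of the second reaction, and how far apart do the two stand once the electronic energy has become a free energy?

The reactant of the first reaction is an open chain built around C7. C7 carries three groups: a methyl group, N1 and N10. The drawing gives C7 a formal negative charge. N1 bears a formal positive charge, holds H1 and is tied by a double bond to the methylene end C12. N10 also bears a formal positive charge, and a triple bond joins it to C2. C2 in turn carries an oxygen with a formal negative charge. Four formal charges on four atoms cancel, so the molecule is neutral overall. Read from one end, the chain runs C12, N1, C7, N10, C2 and then the oxygen, with the methyl group branching off at C7.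

One bond forms here and one breaks. C2-H1 forms and N1-H1 breaks, so H1 leaves one end of the stretch N1, C7, N10, C2 and arrives at the other. C7-N10 rises to a double bond and C2-N10 drops to a single bond. The product carries no formal charge at all. N1 now has two neighbours, C7 and C12. C7 bears the methyl group, N1 and N10. C2 has become the carbon of a formyl group on N10, with H1 and a double bond to its oxygen. New at the end are a bond from carbon to H1, the formyl group and a molecule free of formal charges. The methyl group stays on C7 throughout, and C12 keeps its two hydrogens.

The reactant of the second reaction is a neutral molecule with no formal charges. Its centre is C3, which bears three nitrogens: an imine nitrogen with its hydrogen, the dimethylamino nitrogen N5 and N14. N14 belongs to an isocyanate group: it is double-bonded to C13, and C13 is double-bonded to an oxygen. Here too one bond forms and one breaks. N5-C13 forms and N5-C3 breaks, so the dimethylamino group passes from C3 to C13 with its two methyl groups still on N5. C3-N14 rises to a double bond and N14-C13 drops to a single bond. At the transition state the reacting atoms form a ring of four atoms, namely C3, N14, C13 and N5. In the product C13 is a carbonyl carbon holding N5, N14 and the oxygen. C3 stands between two double bonds, one to N14 and one to the imine nitrogen, and that unit is a carbodiimide. The hydrogen on the imine nitrogen stays in place. New at the end are the carbonyl group bonded to N5 and the carbodiimide unit; gone is the isocyanate group.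

Side by side, in the first reaction a hydrogen is among the atoms whose bonds form or break, in the second reaction none is; both start from one molecule and end as one; the two are paired because their electronic barriers lie within 5.0 kcal/mol, their heavy atoms within three, they share no molecule and are not of one class.

Read off the drawings, one likeness runs through both reactions. In each, one group travels along a chain and comes to rest on the carbon that bears the oxygen. In each, the bond from that carbon to its nitrogen neighbour is a single bond in the product, and that nitrogen has a double bond on its other side. Each reactant holds one oxygen and four carbons, and each species drawn is an open chain with no ring. The contrasts lie in the groups and the charges. The group in motion is a single hydrogen in the first reaction and a dimethylamino group with two methyl groups in the second reaction. Formal charges stand on four atoms at the start of the first reaction and on none at the start of the second reaction. The molecule of the first reaction has two nitrogens and seven heavy atoms; that of the second reaction has three nitrogens and eight heavy atoms. In the first reaction two atoms, C7 and N10, lie between the atom that gives up the group and the atom that receives it. In the second reaction one atom, N14, lies between them.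

Each barrier is counted from the minimum at the reactant end of the path; all stand at ωB97M-V/def2-TZVP on geometries from B3LYP-D3(BJ)/def2-SVP in the gas phase. A frequency calculation at B3LYP-D3(BJ)/def2-SVP gives the zero-point and thermal terms; the temperature is 298.15 K. The charged chain with H1 on N1 stands at the left of the arrow of the hydrogen shift. For the first reaction, in kcal/mol: 31.4 in electronic energy, 28.1 with zero-point energy, 27.4 as an enthalpy, 29.0 as a free energy (harmonic, 1 atm), 28.7 as a free energy (low modes after Grimme, 1 M). The barrier of the second reaction, kind by kind, in kcal/mol: 29.8 (electronic energy), 28.0 (with zero-point energy), 27.6 (enthalpy), 29.5 (free energy, harmonic, 1 atm), 28.9 (free energy, low modes after Grimme, 1 M). Each arrow in the drawings has a single molecule on its left. From 1 atm to 1 M neither free-energy barrier moves: in each reaction one species becomes one saddle point. What is left of the last step once the standard state is set aside, about -0.2 in the first reaction and about -0.6 kcal/mol in the second, is the low modes' treatment after Grimme.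

The first reaction's barrier is the higher by 1.6 kcal/mol in electronic energy; in free energy (low modes after Grimme, 1 M) no more than 1.0 kcal/mol lies between the two. Zero-point energy changes the first reaction's barrier less the second's by -1.5, the step to enthalpy by -0.3, the step to free energy by -0.3 and the last step by +0.3 kcal/mol: -1.8 kcal/mol in all, from +1.6 kcal/mol in electronic energy to -0.2 kcal/mol in free energy (low modes after Grimme, 1 M); a plus raises the first reaction's barrier against the second's. The largest of the four parts is that of zero-point energy; among pairs of this kind (a hydrogen at the changing bonds in one reaction alone; both from one molecule to one) drawn as this one is, computed alike, in which one step leads at all, it is that step in 74 of every 100. With zero-point energy the first reaction's barrier changes by -3.3 and the second reaction's by -1.8 kcal/mol: the lower step, by 1.5 kcal/mol, is the first reaction's. The bond N1-H1 sits at the charged nitrogen inside the chain, joining that nitrogen to the hydrogen bound for C2. The first reaction has six modes above 2,500 cm-1 in the reactant and five at the saddle point; the second has seven and seven; in both the first count equals the number of bonds to hydrogen atoms; in the first reaction one bond to hydrogen breaks, N1-H1, and one such mode is missing at the saddle point; in the second reaction none breaks and none is missing. Counted off the drawing, the reactant of the first reaction has three bonds to hydrogen on its methyl group, two on C12 and one on N1. In the second reaction the reactant has six on the two methyl groups of N5 and one on the imine nitrogen. Of the two zero-point steps the modes above 2,500 cm-1 give -5.1 in the first reaction and +0.1 kcal/mol in the second, 5.2 kcal/mol apart, the lower in the first reaction; all other modes together give +1.8 in the first and -1.9 kcal/mol in the second. The pair drawn at the opening sets a hydrogen shift in the first reaction beside a dimethylamino shift in the second reaction. In this pair, as in 79 of 100 of its kind, the lower zero-point step is that of the reaction with a hydrogen among the atoms whose bonds form or break; here every pair of the kind is counted, whichever step leads, and only the two zero-point steps are compared. The modes above 2,500 cm-1 are the stretches of the bonds to hydrogen; in the first reaction the hydrogen whose bond breaks has no such stretch at the saddle point, and that stretch's zero-point energy comes off the barrier; of the 5.2 kcal/mol that the modes above 2,500 cm-1 put between the two zero-point steps, all other modes together take back 3.7 kcal/mol.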